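`F[C:6]F.COC(=O)c1ccc([C:3]#[C:1]C(F)(F)F)cc1`

The carbene carbon C6 carries two fluorine atoms and nothing else. The alkyne carbon C1 carries a trifluoromethyl group, and its partner C3 carries a benzene ring with an ester group para to the alkyne. Neither alkyne carbon carries a hydrogen atom. The step as drawn runs `F[C:6]F.COC(=O)c1ccc([C:3]#[C:1]C(F)(F)F)cc1>>COC(=O)c1ccc([C:3]2=[C:1](C(F)(F)F)[C:6]2(F)F)cc1`. As drawn, from left to right, this step is an addition of a singlet carbene to an alkyne (a cyclopropene forms). Two bonds form, C6-C3 and C6-C1, and both end on the carbene carbon. The triple bond between C3 and C1 on the left is drawn as a double bond on the right. The structure on the right holds a three-membered ring.

The forecaster thought that the two fluorines would stabilize the carbene and leave it electrophilic. The forecaster reasoned that the trifluoromethyl group and the ester-bearing ring would make the alkyne a weak donor toward such a carbene, and that this should raise the barrier. The forecaster concluded that C6 would bond to both alkyne carbons in one motion through a single transition state, since an open intermediate would cost too much energy. The forecaster expected C6-C1 to change before C6-C3. Bonding at C1 should place positive charge on C3 next to the aryl ring, whereas bonding at C3 would put that charge beside the trifluoromethyl group. A stabilized carbene and a deactivated alkyne should give a central transition state, and the path should run in one stage.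

The atoms to watch along the path are C6, C3 and C1. In what follows, barriers are counted from the complex of the two partners; unless something else is named they are given in electronic energy, in the gas phase, at B3LYP-D3(BJ)/def2-SVP. The bond orders are of Wiberg's kind, in the IAO basis. At these three atoms, 3% into the stretch of the path in which the bonds change, the electronic energy at B3LYP-D3(BJ)/def2-SVP in the gas phase stands at 2.2 kcal/mol above the complex of the two partners; C6-C3 is 2.90 Å long (bond order 0.06), C6-C1 is 2.54 Å long (0.08).

Where does the transition state lie? The transition state comes at 25% of the stretch of the path in which the bonds change. The blind forecast that the transition state would be central does not hold: the two forming bonds have made 22% of their change in bond order at the transition state, on average: by that measure (under 40% early, over 60% late) it is early; where it lies on the way, in per cent of the stretch, is another measure.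

How high is the barrier? Its height comes out as a barrier in electronic energy above the complex of the two partners at ωB97M-V/def2-TZVP//B3LYP-D3(BJ)/def2-SVP in the gas phase that comes to 7.8 kcal/mol. The path's own profile has a barrier in electronic energy above the complex of the two partners at B3LYP-D3(BJ)/def2-SVP in the gas phase that comes to 3.9 kcal/mol. The blind forecast of 14.0 kcal/mol for the barrier in electronic energy above the complex of the two partners at B3LYP-D3(BJ)/def2-SVP in the gas phase was 10.1 kcal/mol too high.

Concerning the shape of the whole path, the blind forecast that the path would run in one stage does not hold: the path runs in two stages through a single transition state, with no minimum between them. On the sequence of the two forming bonds, the forecast that C6-C1 would change before C6-C3 along the path has the numbers leaning its way: they put C6-C1 ahead, though not by enough on every measure for a firm call.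

Back at C6, C3 and C1, 98% into the stretch of the path in which the bonds change, the electronic energy at B3LYP-D3(BJ)/def2-SVP in the gas phase stands at 33.9 kcal/mol below the complex of the two partners; C6-C3 is 1.63 Å long (bond order 0.83), C6-C1 is 1.41 Å long (1.03). The point at 98% of that stretch is not the path's end: its energy stands 20.2 kcal/mol above the minimum at the product end of the path. The step has a reaction energy of -54.1 kcal/mol in electronic energy between the minima at the two ends of the path at B3LYP-D3(BJ)/def2-SVP in the gas phase.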